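Methanol and an aldehyde with a methyl ester further along its chain stand on the left of the drawing, formaldehyde and an alcohol on the right: `[CH3:3][OH:8].COC(=O)CC(C)(C)[CH:1]=[O:7]>>[CH2:3]=[O:8].COC(=O)CC(C)(C)[CH2:1][OH:7]`.

As drawn, from left to right, this step is an uncatalysed transfer of two hydrogens from an alcohol to a carbonyl group.

The alcohol on the left is methanol, `[CH3:3][OH:8]`. Its carbon C3 carries three hydrogens, one of them named H3, and its oxygen O8 carries H8. The carbonyl partner is `COC(=O)CC(C)(C)[CH:1]=[O:7]`. Its C1 is an aldehyde carbon: it bears one hydrogen and a double bond to O7, and its remaining bond goes to a carbon with two methyl groups on it. That carbon holds no hydrogen. From it a methylene group leads to the carbonyl carbon of the methyl ester.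

H3-C3 breaks and H3-C1 forms. O8-H8 breaks and H8-O7 forms. C3-O8 rises to a double bond, and C1-O7 drops to a single bond. The new molecules are formaldehyde, `[CH2:3]=[O:8]`, and the alcohol `COC(=O)CC(C)(C)[CH2:1][OH:7]`, in which C1 now bears two hydrogens, the former H3 among them, and O7 bears the former H8.

The two barriers are taken from the separated molecules; one level serves throughout, B3LYP-D3(BJ)/def2-SVP in the gas phase, for geometries and harmonic frequencies too; in this class two molecules meet at the saddle point. No vibration is ever at rest; what all of them keep at absolute zero is the zero-point energy, and its change enters the barrier. This step's barrier: 18.1 kcal/mol in electronic energy, 16.4 kcal/mol with zero-point energy; the correction is -1.7 kcal/mol. Among 131 steps of this class the correction runs from -2.9 kcal/mol to -2.0 kcal/mol in four cases of five, with -2.4 kcal/mol as its median; the step told here lies over that range. For a further step of the class: its electronic barrier less 2.4 kcal/mol, margin 0.5 kcal/mol: enough in at least four of five counted steps. Checked on this step itself: 15.7 kcal/mol from the rule, 16.4 kcal/mol from the calculation, a distance of 0.7 kcal/mol, outside the margin. On the same geometries the more reliable ωB97M-V/def2-TZVP gives this step an electronic barrier of 28.4 kcal/mol.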